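The question is how high the barrier of `CC(C)(C(F)F)[c:5]1[n:2][s:3][c:4](=O)[o:7]1>>CC(C)(C(F)F)[C:5]#[N+:2][S-:3].O=[C:4]=[O:7]` stands and what that number means. The reactant `CC(C)([c:5]1[n:2][s:3][c:4](=O)[o:7]1)C(F)F` has a five-membered ring. C5 carries a quaternary carbon with two methyl groups and a difluoromethyl group. C5 is bonded to N2 and O7, S3 lies between N2 and C4, and C4 carries the exocyclic oxygen and is bonded to O7. The bonds C5-O7 and S3-C4 break, C4-O7 rises to a double bond, and C5-N2 rises to a triple bond. The step drawn here, read from left to right, is a loss of carbon dioxide from a 1,3,4-oxathiazol-2-one to a nitrile sulfide.

The forecaster reasoned that the main cost would lie in making a reactive, high-energy nitrile sulfide. It reasoned that the strong double bonds of carbon dioxide would make that cost acceptable. The forecaster judged that the effects of the group on C5 would roughly cancel, so the step should behave like a generic member of its class. It inferred its barrier from that picture. The forecaster reasoned that the new pi bonds would offset the two lost sigma bonds and the lost ring stabilization. It concluded that the electronic balance should be close to neutral and slightly exothermic.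

Unless something else is named, an energy here is an electronic energy at ωB97M-V/def2-TZVP on geometries from B3LYP-D3(BJ)/def2-SVP in the gas phase, and a barrier is counted from the reactant at its lowest located minimum. The calculation finds a barrier in electronic energy above the reactant at its lowest located minimum at ωB97M-V/def2-TZVP//B3LYP-D3(BJ)/def2-SVP in the gas phase that comes to 39.6 kcal/mol. The blind forecast of 33.0 kcal/mol for the barrier in electronic energy above the reactant at its lowest located minimum at ωB97M-V/def2-TZVP//B3LYP-D3(BJ)/def2-SVP in the gas phase lies 6.6 kcal/mol under the calculated value.

Vibrations enter with a barrier in electronic energy with zero-point energy above the reactant at its lowest located minimum at ωB97M-V/def2-TZVP//B3LYP-D3(BJ)/def2-SVP in the gas phase that comes to 37.6 kcal/mol. Next comes a barrier in enthalpy above the reactant at its lowest located minimum at ωB97M-V/def2-TZVP//B3LYP-D3(BJ)/def2-SVP in the gas phase that comes to 38.2 kcal/mol. The harmonic treatment gives a barrier in free energy (harmonic, 1 atm) above the reactant at its lowest located minimum at ωB97M-V/def2-TZVP//B3LYP-D3(BJ)/def2-SVP in the gas phase that comes to 36.9 kcal/mol. The low modes give a barrier in free energy (low modes after Grimme, 1 atm) above the reactant at its lowest located minimum at ωB97M-V/def2-TZVP//B3LYP-D3(BJ)/def2-SVP in the gas phase that comes to 37.0 kcal/mol. A standard state is the reference pressure or concentration at which each species of a free energy is counted, and for a dissolved species that is a fixed molarity. The other standard state gives a barrier in free energy (harmonic, 1 M) above the reactant at its lowest located minimum at ωB97M-V/def2-TZVP//B3LYP-D3(BJ)/def2-SVP in the gas phase that comes to 36.9 kcal/mol. With the low modes it gives a barrier in free energy (low modes after Grimme, 1 M) above the reactant at its lowest located minimum at ωB97M-V/def2-TZVP//B3LYP-D3(BJ)/def2-SVP in the gas phase that comes to 37.0 kcal/mol.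

The saddle point and the minima can also be held fixed while the method varies. The barrier in electronic energy above the reactant at its lowest located minimum in the gas phase, always with the saddle point and the minima on both sides as optimised at B3LYP-D3(BJ)/def2-SVP, comes to 32.9 kcal/mol at B3LYP-D3(BJ)/def2-SVP, 38.7 kcal/mol at M06-2X/def2-TZVP, 38.9 kcal/mol at ωB97X-D/def2-SVP, 39.2 kcal/mol at ωB97X-D/def2-TZVP and 39.6 kcal/mol at ωB97M-V/def2-TZVP. As shifts on these same geometries, set against B3LYP-D3(BJ)/def2-SVP, M06-2X/def2-TZVP//B3LYP-D3(BJ)/def2-SVP raises the barrier, counted from the reactant at its lowest located minimum, by 5.8 kcal/mol, both in electronic energy in the gas phase. In the same way, set against B3LYP-D3(BJ)/def2-SVP, ωB97X-D/def2-SVP//B3LYP-D3(BJ)/def2-SVP raises the barrier, counted from the reactant at its lowest located minimum, by 6.0 kcal/mol, both in electronic energy in the gas phase. Likewise, set against B3LYP-D3(BJ)/def2-SVP, ωB97X-D/def2-TZVP//B3LYP-D3(BJ)/def2-SVP raises the barrier, counted from the reactant at its lowest located minimum, by 6.3 kcal/mol, both in electronic energy in the gas phase.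

On the solvent, going from the gas phase to a conductor-like polarizable continuum model of acetonitrile at B3LYP-D3(BJ)/def2-SVP, in electronic energy, lowers the barrier, counted from the reactant at its lowest located minimum, by 1.2 kcal/mol. With the second model for that medium, going from the gas phase to the SMD (solvation model based on density) continuum model of acetonitrile at B3LYP-D3(BJ)/def2-SVP, in electronic energy, lowers the barrier, counted from the reactant at its lowest located minimum, by 1.4 kcal/mol. For the other medium, going from the gas phase to a conductor-like polarizable continuum model of toluene at B3LYP-D3(BJ)/def2-SVP, in electronic energy, moves the barrier, counted from the reactant at its lowest located minimum, by 0.6 kcal/mol, which counts as about the same, and going from the gas phase to the SMD (solvation model based on density) continuum model of toluene at B3LYP-D3(BJ)/def2-SVP, in electronic energy, moves the barrier, counted from the reactant at its lowest located minimum, by 0.7 kcal/mol, which counts as about the same.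

The step leads on to its products. The path has an 18.3 kcal/mol reaction energy in electronic energy between the minima at the two ends of the path at ωB97M-V/def2-TZVP//B3LYP-D3(BJ)/def2-SVP in the gas phase. The geometry's own method gives a 10.2 kcal/mol reaction energy in electronic energy between the minima at the two ends of the path at B3LYP-D3(BJ)/def2-SVP in the gas phase. The separated molecules give a 23.3 kcal/mol reaction energy in electronic energy between the separate, relaxed molecules of the two sides at ωB97M-V/def2-TZVP//B3LYP-D3(BJ)/def2-SVP in the gas phase. The blind forecast of -4.0 kcal/mol for the reaction energy in electronic energy between the separate, relaxed molecules of the two sides at ωB97M-V/def2-TZVP//B3LYP-D3(BJ)/def2-SVP in the gas phase lies 27.3 kcal/mol under the calculated value.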